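Ahead of any number, I read what sits around the reacting atoms in `CO[C:2]1=[CH:4][C@@H:1](c2ccccc2)[O:3][C:9](=O)[CH2:6]1>>CO[C:2](/[CH:4]=[CH:1]\c1ccccc1)=[CH2:6].O=[C:9]=[O:3]`. The left side is a six-membered ring. C2 carries a methoxy group and is double-bonded to C4. C1 carries the phenyl group and is joined to the ring oxygen O3. C9 is the carbonyl carbon, bonded to O3 and to the methylene carbon C6, and C6 is bonded to C2.

Two bonds break: C6-C9 and C1-O3. C9 leaves with O3 and its carbonyl oxygen as carbon dioxide, and O3-C9 rises to a double bond. In the chain that stays behind, C6-C2 and C4-C1 each rise to a double bond, and C2-C4 drops to a single bond. The methoxy and phenyl groups stay where they were. As drawn, from left to right, this step is a retro-hetero-Diels-Alder loss of carbon dioxide from a 3,6-dihydro-2-pyranone to a diene.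

The saddle point and the minima on both sides were optimised at B3LYP-D3(BJ)/def2-SVP, and every other level here is a single point on those geometries. How high is the pass? What does the whole step cost or release? How far do those numbers differ from level to level?

What follows is electronic energy at B3LYP-D3(BJ)/def2-SVP in the gas phase wherever nothing else is named, with each barrier counted from the reactant at its lowest located minimum. Starting from the level of the geometries, the step has a barrier in electronic energy above the reactant at its lowest located minimum at B3LYP-D3(BJ)/def2-SVP in the gas phase that comes to 32.2 kcal/mol. For the two sides, the calculation has a reaction energy in electronic energy between the separate, relaxed molecules of the two sides at B3LYP-D3(BJ)/def2-SVP in the gas phase that comes to 3.6 kcal/mol.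

Now the first single point. Here the step has a barrier in electronic energy above the reactant at its lowest located minimum at B3LYP/6-31G(d)//B3LYP-D3(BJ)/def2-SVP in the gas phase that comes to 32.1 kcal/mol. The two sides come out with a reaction energy in electronic energy between the separate, relaxed molecules of the two sides at B3LYP/6-31G(d)//B3LYP-D3(BJ)/def2-SVP in the gas phase that comes to -0.6 kcal/mol. Put as a shift, going from B3LYP-D3(BJ)/def2-SVP to B3LYP/6-31G(d)//B3LYP-D3(BJ)/def2-SVP, in electronic energy in the gas phase, moves the barrier, counted from the reactant at its lowest located minimum, by 0.2 kcal/mol, which counts as about the same.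

The basis set stays for the next single point, and the functional's name changes. This time the step shows a barrier in electronic energy above the reactant at its lowest located minimum at M06-2X/6-31G(d)//B3LYP-D3(BJ)/def2-SVP in the gas phase that comes to 41.7 kcal/mol. Its two sides come with a reaction energy in electronic energy between the separate, relaxed molecules of the two sides at M06-2X/6-31G(d)//B3LYP-D3(BJ)/def2-SVP in the gas phase that comes to 10.3 kcal/mol. As a shift, going from B3LYP-D3(BJ)/def2-SVP to M06-2X/6-31G(d)//B3LYP-D3(BJ)/def2-SVP, in electronic energy in the gas phase, raises the barrier, counted from the reactant at its lowest located minimum, by 9.5 kcal/mol.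

The remaining two single points share another basis set. Take the first of them: the computed step has a barrier in electronic energy above the reactant at its lowest located minimum at ωB97X-D/def2-TZVP//B3LYP-D3(BJ)/def2-SVP in the gas phase that comes to 36.7 kcal/mol. Its two sides come with a reaction energy in electronic energy between the separate, relaxed molecules of the two sides at ωB97X-D/def2-TZVP//B3LYP-D3(BJ)/def2-SVP in the gas phase that comes to 2.2 kcal/mol. In shift terms, going from B3LYP-D3(BJ)/def2-SVP to ωB97X-D/def2-TZVP//B3LYP-D3(BJ)/def2-SVP, in electronic energy in the gas phase, raises the barrier, counted from the reactant at its lowest located minimum, by 4.5 kcal/mol.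

The final single point leaves the step with a barrier in electronic energy above the reactant at its lowest located minimum at ωB97M-V/def2-TZVP//B3LYP-D3(BJ)/def2-SVP in the gas phase that comes to 38.6 kcal/mol. For its two sides there is a reaction energy in electronic energy between the separate, relaxed molecules of the two sides at ωB97M-V/def2-TZVP//B3LYP-D3(BJ)/def2-SVP in the gas phase that comes to 5.1 kcal/mol. And as a shift, going from B3LYP-D3(BJ)/def2-SVP to ωB97M-V/def2-TZVP//B3LYP-D3(BJ)/def2-SVP, in electronic energy in the gas phase, raises the barrier, counted from the reactant at its lowest located minimum, by 6.4 kcal/mol.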